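Question: how does the exchange `C[CH:1](C)O.N[NH:2][CH:7]=O>>C[C:1](C)(O)[CH:7]=O.N[NH2:2]` run along its path, where does its transition state lie, and how high is the climb?

Start with the structures as drawn. In `C[CH:1](C)O` the carbon C1 carries two methyl groups, a hydroxyl group and the hydrogen H1. In `N[NH:2][CH:7]=O` the nitrogen N2 sits between an amino group and the formyl carbon C7, which carries its own hydrogen and a double bond to oxygen. The products are `C[C:1](C)(O)[CH:7]=O` and `N[NH2:2]`. To get there, C1-H1 breaks and N2-C7 breaks, while C1-C7 forms and H1-N2 forms. The four reacting atoms C1, H1, N2 and C7 make up a ring of four atoms at the transition state. Both partners are neutral and closed-shell as drawn.

From these structures alone a forecaster reasoned as follows. With neither an ion nor a radical at hand, the forecaster thought that no intermediate was possible, so the path would run in one stage. The forecaster argued that the hydrogen would have to pass through a bridging position between carbon and nitrogen while the formyl carbon was pulled out of its conjugation with N2. The forecaster judged that the groups on C1 would help the hydrogen to leave but would make the arrival of C7 harder. It reasoned that the conjugation of the amide would keep N2-C7 from yielding until the nitrogen took up the hydrogen. A barrier above those of ordinary hydrogen or acyl transfers was therefore expected. On the sequence, the forecaster pictured the hydrogen tying up the lone pair on N2, so that N2-C7 should lengthen before C1-C7 had taken shape. The forecaster assumed that the bonds given up and the bonds gained were of balanced strength, so the transition state should be central.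

Now the path itself, from the reactant end. Two conventions come in here: what follows is electronic energy at B3LYP-D3(BJ)/def2-SVP in the gas phase wherever nothing else is named, with each barrier counted from the complex of the two partners, and the charges are IAO charges and the bond orders are of Wiberg's kind, in the IAO basis. What to look at near the start of the stretch is where H1 stands between C1 and N2 and how distant C7 is from C1: at 1% of the stretch of the path in which the bonds change the electronic energy at B3LYP-D3(BJ)/def2-SVP in the gas phase is 28.5 kcal/mol above the complex of the two partners, with C1-C7 at 2.60 Å (bond order 0.01), H1-N2 at 1.83 Å (0.02), C1-H1 at 1.06 Å (0.85), N2-C7 at 1.40 Å (1.12).

Next comes the top of the profile. The transition state lies at 31% of the stretch of the path in which the bonds change. The calculation finds an 84.7 kcal/mol barrier in electronic energy above the complex of the two partners at B3LYP-D3(BJ)/def2-SVP in the gas phase. A single-point energy on the same geometry yields an 85.5 kcal/mol barrier in electronic energy above the complex of the two partners at ωB97M-V/def2-TZVP//B3LYP-D3(BJ)/def2-SVP in the gas phase. As for the height, the blind forecast of 58.0 kcal/mol for the barrier in electronic energy above the complex of the two partners at B3LYP-D3(BJ)/def2-SVP in the gas phase was 26.7 kcal/mol too low. On its position, the blind forecast that the transition state would be central holds: judged by how far the bond changes have come, the transition state is central.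

How do the two bonds to hydrogen relate? Along the path C1-H1 and H1-N2 change together. The two bonds to C7 are the other pair, and here the blind forecast that N2-C7 would change before C1-C7 along the path does not hold: along the path C1-C7 and N2-C7 change together.

Toward the product end, the thing to inspect is the formyl carbon, which stands between the nitrogen that it leaves and the carbon that it joins: at 74% of the stretch of the path in which the bonds change the electronic energy at B3LYP-D3(BJ)/def2-SVP in the gas phase is 44.7 kcal/mol above the complex of the two partners, with C1-C7 at 1.70 Å (bond order 0.83), H1-N2 at 1.03 Å (0.90), C1-H1 at 2.62 Å (0.00), N2-C7 at 1.78 Å (0.52).

Remaining is the shape of the whole path: the blind forecast that the path would run in one stage holds: along the path the bonds change in one stage.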